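In the substrate `c1c(C(F)(F)F)cccc1N1CC[N:9]([C@@H](C)CNC(c2ccccn2)=O)CC1`, N9 is a ring nitrogen of a piperazine, and it bears a branched carbon carrying a methyl group and a methylene linked to an amide. The other ring nitrogen bears a benzene ring with a trifluoromethyl group. In the allyl bromide `C([CH2:1][Br:8])=C`, C1 bears Br8 and two hydrogens and stands next to a vinyl group. The reaction as drawn is `C(c1ncccc1)(=O)NC[C@H](C)[N:9]1CCN(c2cc(C(F)(F)F)ccc2)CC1.C=C[CH2:1][Br:8]>>C1CN(CC[N+:9]1([CH2:1]C=C)[C@@H](C)CNC(c1ccccn1)=O)c1cc(C(F)(F)F)ccc1.[Br-:8]`. The new bond N9-C1 forms, and C1-Br8 breaks. In the product, N9 carries four carbon substituents and a formal positive charge, and Br8 is a bromide anion.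

As drawn, the step is a displacement of halide from an alkyl halide by a tertiary amine.

The forecaster reasoned that nothing around the reacting pair would stabilise the growing charges. It reasoned that the carbon-bromine bond would have to stretch well beyond its normal length for the ion pair to gain enough attraction. The forecaster expected the branched carbon on N9 to raise the barrier somewhat and to keep the forming bond somewhat long. The forecaster expected the vinyl group beside C1 to lower the barrier. The forecaster assumed that losing translational and rotational freedom would add to the electronic barrier.

Charges and Wiberg bond orders are those of GFN2-xTB. The two sides of the step give the reference lengths: the reactants have a C1-Br8 separation of 1.96 Å at the reactant end of the path, and the product has N9-C1 at 1.53 Å at the path's product end. The computed saddle point has N9-C1 measuring 1.98 Å and C1-Br8 at 2.59 Å at the saddle point, with N9-C1-Br8 at 160° at the saddle point. For the forming bond, the blind guess of 2.12 Å for N9-C1 in the transition structure ended up 0.14 Å too long. The guess of 2.45 Å for C1-Br8 ended up 0.14 Å too short. The same structure carries an N9-C1 bond order of 0.36 and a C1-Br8 bond order of 0.43.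

Which molecule gives up electrons? The substrate has given up charge at the transition state, and the allyl bromide has taken up charge at the transition state.

How large is the barrier? Numbers mean gas-phase free energy (low modes treated after Grimme, 298 K, 1 atm), measured from the separate molecules, unless noted. A neural network potential named OrbMol v2 yielded both geometries and energies. For this step the calculation yields a barrier that comes to 37.6 kcal/mol. The blind forecast of 27.0 kcal/mol for the barrier was 10.6 kcal/mol too low. One starting conformer stands behind the barrier. The potential aims to copy ωB97M-V in def2-TZVPD.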